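Two bonds have to be made across `CC(=O)[C:3]#[N+:4][O-:6].CS[C:9]#[CH:1]>>CS[c:9]1[o:6][n:4][c:3](C(C)=O)[cH:1]1`, C3-C1 and O6-C9, and no pair of atoms joined on the left stands apart on the right. As drawn, from left to right, this step is a 1,3-dipolar cycloaddition of a nitrile oxide to an alkyne. The nitrile oxide on the left has C3 triply bonded to N4. N4 carries a formal positive charge, and O6, singly bonded to N4, carries a formal negative charge. C3 also carries an acetyl group, attached through the carbonyl carbon. The alkyne is a terminal one, methyl ethynyl sulfide: C1 carries a hydrogen, and C9 carries a sulfur atom that bears a methyl group. The product is an isoxazole, a neutral ring of five atoms running O6, N4, C3, C1, C9 and back to O6, with no formal charges left on N4 or O6. C3-N4 and C1-C9, both triple on the left, are each drawn as a double bond in the Kekulé form of this ring. Reaction energies are differences between the separate, relaxed molecules of the two sides; all energies are electronic energies in the gas phase; the two levels differ in how the energy is computed, not in the structures: the geometries are those of B3LYP-D3(BJ)/def2-SVP. This step's reaction energy reads -84.5 kcal/mol at B3LYP-D3(BJ)/def2-SVP and -88.1 kcal/mol at ωB97M-V/def2-TZVP; that is a shift of -3.6 kcal/mol. Among the 231 steps counted for this class, the median shift is -3.5 kcal/mol and eight of ten fall between -4.5 kcal/mol and -2.6 kcal/mol; among those counted, this step lies inside that span. For a further step of this class, its reaction energy at B3LYP-D3(BJ)/def2-SVP less 3.5 kcal/mol stands for the one at ωB97M-V/def2-TZVP, allowing 1.0 kcal/mol (how far that span reaches from its median); what the margin covers is the shift's spread among the counted steps, not the error of either level. Applied to this step, the rule turns -84.5 kcal/mol into -88.0 kcal/mol (less 3.5 kcal/mol); the value computed at ωB97M-V/def2-TZVP is -88.1 kcal/mol, a gap of 0.1 kcal/mol, inside the margin.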